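Start with what you can read off the drawing: `C[S@@:7]([CH2:3][CH3:5])=[N:6]C(=O)OC1CCC1>>[CH2:5]=[CH2:3].C[S:7][NH:6]C(=O)OC1CCC1`. What sits on the sulfur, S7? You see a methyl group, an ethyl group bound through its methylene carbon C3, and a double bond to N6. And the nitrogen? N6 bears a carbonyl carbon, and that carbon carries an oxygen with a cyclobutyl ring on it, four carbons in the ring. As drawn, from left to right, this step is a syn elimination of a sulfilimine over five centres, the nitrogen taking the beta hydrogen, giving an alkene and a sulfenamide. Now look at the far end of the ethyl group: C5 is its methyl carbon, and H5 is one of the three hydrogens there. Which bonds change? H5-C5 breaks and H5-N6 forms, which puts H5 on the nitrogen. C3-S7 breaks. C5-C3 rises to a double bond, and those two carbons are now the alkene `[CH2:5]=[CH2:3]`. What do you have on the other side? In `C[S:7][NH:6]C(=O)OC1CCC1` the sulfur bears its methyl group and a single bond to nitrogen, and N6 bears the former H5 and the carbonyl carbon. One level throughout, B3LYP-D3(BJ)/def2-SVP, gas phase, geometries and harmonic frequencies included; in this class one molecule passes through the saddle point; each barrier is taken from the reactant at its lowest located minimum. Vibrations keep half a quantum each even at absolute zero: the zero-point energy; its change on the way to the saddle point goes into the barrier. -3.8 kcal/mol: that is the correction of this step, whose barrier is 25.8 kcal/mol in electronic energy and 22.0 kcal/mol with zero-point energy. With 95 of the class's steps counted the median correction is -3.7 kcal/mol; four in five range from -3.9 kcal/mol to -3.5 kcal/mol; the step told here lies inside that range. Expect a further step's barrier with zero-point energy to be its electronic barrier less 3.7 kcal/mol, with a margin of 0.2 kcal/mol, as in at least four of five counted steps of the class. Tried on this step: 25.8 kcal/mol with 3.7 kcal/mol taken off comes to 22.1 kcal/mol; the calculation gives 22.0 kcal/mol: 0.1 kcal/mol off, inside the margin. With the geometries unchanged, a better level, ωB97M-V/def2-TZVP, gives this step an electronic barrier of 36.0 kcal/mol.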